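`C=C/[CH:9]=[CH:1]\[CH:7]=[CH:6]/[CH2:2]c1cccc([N+](=O)[O-])c1`

A: Both chains carry a vinyl group on C9 and the varied group on C2: a 3-nitrophenyl ring in `C=C/[CH:9]=[CH:1]\[CH:7]=[CH:6]/[CH2:2]c1cccc([N+](=O)[O-])c1` and a trifluoromethyl group in `C=C/C=C\C=C/CC(F)(F)F`.

B: Which bonds are at stake?

A: H2-C2 breaks and H2-C9 forms. Along the chain, C2-C6 and C7-C1 rise to double bonds, while C6-C7 and C1-C9 drop to single bonds. The varied group sits directly on C2, an atom that loses a bond.

B: What would one expect from the drawings alone?

A: The forecaster reasoned that C2 would go from tetrahedral toward trigonal. It thought an aryl ring there could delocalize the developing character into its pi system. The forecaster argued that the product would bring the diene into conjugation with the ring, and it expected the transition state to be pulled down with it. The forecaster judged that the trifluoromethyl group had no pi system to accept that character. It thought the group would disfavor any electron deficiency on C2. The forecaster expected the 3-nitrophenyl member to have the lower barrier, and it guessed a margin for the gap. Energies are given in electronic energy at ωB97M-V/def2-TZVP//B3LYP-D3(BJ)/def2-SVP in the gas phase, unless something else is named, and a barrier is counted from the reactant at its lowest located minimum. The blind forecast that the 3-nitrophenyl member would have the lower barrier holds: the barrier in electronic energy above the reactant at its lowest located minimum at ωB97M-V/def2-TZVP//B3LYP-D3(BJ)/def2-SVP in the gas phase for the trifluoromethyl member, 42.6 kcal/mol, is higher than that for the 3-nitrophenyl member, 39.1 kcal/mol. Concerning the size of the gap, the blind forecast of 3.0 kcal/mol for the gap by which the 3-nitrophenyl member would lie below the other, both barriers taken in electronic energy above the reactant at its lowest located minimum at ωB97M-V/def2-TZVP//B3LYP-D3(BJ)/def2-SVP in the gas phase, came out 0.5 kcal/mol too small, which counts as a hit.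

B: State the effect of the swap by itself.

A: Going from one group to the other, the barrier in electronic energy above the reactant at its lowest located minimum at ωB97M-V/def2-TZVP//B3LYP-D3(BJ)/def2-SVP in the gas phase of the 3-nitrophenyl member lies 3.5 kcal/mol below that of the trifluoromethyl member.

B: Begin at C2, the carbon that carries the group. What charge sits there at the saddle point?

A: By bond order is meant the Wiberg bond order in the IAO basis, by charge the IAO charge, at B3LYP-D3(BJ)/def2-SVP. The charge on C2 at the transition state of the 3-nitrophenyl member, -0.20 e, is more positive than that at the transition state of the trifluoromethyl member, -0.26 e.

B: Now take H2-C2, then H2-C9, and the two neighbouring atoms of the moving hydrogen. How do they compare?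

A: The two members are about the same in the share of its change in bond order that H2-C9 has made, the share of its change in bond order that H2-C2 has made, the charge on H2 and the charge on C9, all at the transition state.

B: And how evenly do the two bonds to H2 change?

A: At the transition state of the trifluoromethyl member, H2-C2 and H2-C9 are about equally far along, and the transition state is central in both members.

B: Where does each step end?

A: The reaction energy in electronic energy between the separate, relaxed molecules of the two sides at ωB97M-V/def2-TZVP//B3LYP-D3(BJ)/def2-SVP in the gas phase for the trifluoromethyl member, 5.5 kcal/mol, is higher than that for the 3-nitrophenyl member, 0.7 kcal/mol.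

B: What do the barriers look like at the level used for the geometries?

A: The barrier in electronic energy above the reactant at its lowest located minimum at B3LYP-D3(BJ)/def2-SVP in the gas phase for the 3-nitrophenyl member, 36.0 kcal/mol, is lower than that for the trifluoromethyl member, 40.3 kcal/mol.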